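`O=[C:3]1[CH2:2][C:5](c2cccc(F)c2)=[C:9](Cl)[CH2:4][O:6]1`

Start with what hangs on the ring. C3 is the carbonyl carbon of a cyclic ester: it carries the double-bonded oxygen and is tied to the ring oxygen O6 and to the methylene C2. C2 sits next to C5, and C5 bears a phenyl ring with fluorine in the meta position. C5 is double-bonded to C9, which bears the chlorine. C9 is joined to the other methylene, C4, and C4 is joined to O6. The ring has six atoms as drawn. Each methylene carbon stands between the ring's carbon-carbon double bond and the ester group.

The step as drawn runs `O=[C:3]1[CH2:2][C:5](c2cccc(F)c2)=[C:9](Cl)[CH2:4][O:6]1>>O=[C:3]=[O:6].Fc1cccc([C:5](=[CH2:2])[C:9](Cl)=[CH2:4])c1`. As drawn, from left to right, this step is a retro-hetero-Diels-Alder loss of carbon dioxide from a 3,6-dihydro-2-pyranone to a diene.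

Reading across the arrow, C2-C3 breaks and C4-O6 breaks. O6-C3 rises to a double bond, and that unit leaves as carbon dioxide. C2-C5 rises to a double bond, C9-C4 rises to a double bond, and C5-C9 drops to a single bond. The diene that remains has methylene groups at its two outer positions, C2 and C4. The aryl group stays on C5 and the chlorine stays on C9, the two inner carbons.

What would a chemist make of this from the drawing alone? The forecaster pictured one concerted motion with no intermediate on the way. The forecaster reasoned that both ring bonds would have to be largely broken before the new double bonds were well formed. The forecaster judged that the aryl group on C5 would help only a little. It thought the chlorine on C9 would be mildly withdrawing. The forecaster concluded that neither group would bring the barrier down dramatically.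

The two ring bonds were expected to differ. The forecaster thought that C4-O6 was the weaker bond. Stretching it should build allyl-cation character at C4, spread toward C5. The oxygen should become part of a carboxylate-like fragment. C2-C3 should be the stronger bond and should lag. It was expected to lengthen mainly once C4-O6 was well extended. The forecaster reasoned that both bonds would have to stretch a long way. The transition state should then sit late, closer to the products than to the reactant.

Now to the calculation. Unless something else is named, an energy here is an electronic energy at B3LYP-D3(BJ)/def2-SVP in the gas phase, and a barrier is counted from the minimum at the reactant end of the path. By bond order is meant the Wiberg bond order in the IAO basis, by charge the IAO charge.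

Take the two ring bonds that have to break, C2-C3 and C4-O6, and read them low on the climb. 4% into the stretch of the path in which the bonds change, the electronic energy at B3LYP-D3(BJ)/def2-SVP in the gas phase stands at 14.2 kcal/mol above the minimum at the reactant end of the path; C2-C3 is 1.53 Å long (bond order 0.94), C4-O6 is 1.63 Å long (0.84).

Then look for the summit. How high is it? The calculation arrives at a barrier in electronic energy above the minimum at the reactant end of the path at B3LYP-D3(BJ)/def2-SVP in the gas phase that comes to 39.3 kcal/mol. Beside that stands a barrier in electronic energy above the minimum at the reactant end of the path at ωB97M-V/def2-TZVP//B3LYP-D3(BJ)/def2-SVP in the gas phase that comes to 45.5 kcal/mol. As for the height, the blind forecast of 42.0 kcal/mol for the barrier in electronic energy above the minimum at the reactant end of the path at B3LYP-D3(BJ)/def2-SVP in the gas phase came out 2.7 kcal/mol too high.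

Where on the path does that summit stand? The transition state lies at 52% of the stretch of the path in which the bonds change. The blind forecast that the transition state would be late does not hold: judged by how far the bond changes have come, the transition state is central.

Go back to the same two ring bonds at the summit and see where the atoms stand there. 52% into the stretch of the path in which the bonds change, the electronic energy at B3LYP-D3(BJ)/def2-SVP in the gas phase stands at 39.3 kcal/mol above the minimum at the reactant end of the path; C2-C3 is 1.73 Å long (bond order 0.65), C4-O6 is 2.23 Å long (0.27). The point at 52% of that stretch is not the path's end: its energy stands 41.3 kcal/mol above the minimum at the product end of the path. End to end, the step shows a reaction energy in electronic energy between the minima at the two ends of the path at B3LYP-D3(BJ)/def2-SVP in the gas phase that comes to -2.0 kcal/mol.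

Do the two ring bonds change as a pair or one after the other? C4-O6 reaches half of its change at 39% of the stretch of the path in which the bonds change, and C2-C3 reaches half of its change at 63% of that stretch. At the transition state, C2-C3 is less advanced than C4-O6. On the sequence, the blind forecast that C4-O6 would change before C2-C3 along the path holds: along the path C4-O6 changes before C2-C3. The forecast that the path would run in one stage holds: along the path the bonds change in one stage.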